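`C[c:1]1[n:3][n:5][c:6](N)[n:4]1[CH3:8]>>C[C:1]1([CH3:8])[N:3]=[N:5][C:6](N)=[N:4]1` The starting material as drawn is a five-membered triazole ring with a methyl group and an amino group on its two carbons and a second methyl group on the nitrogen between them. The product has both methyl groups on one ring carbon. Two bonds change as drawn: C1-C8 forms and C8-N4 breaks. Is it the ring nitrogen that lets go of its methyl group whose charge changes most on the way to the transition state?

Atom by atom, the IAO charge, at B3LYP-D3(BJ)/def2-SVP, in e at the reactant end of the path, then at the transition state, then at the product end: C8 -0.29, -0.26, -0.38; N4 -0.12, -0.31, -0.39; C1 0.17, 0.21, 0.21; N3 -0.24, -0.24, -0.11; N5 -0.28, -0.23, -0.16; C6 0.27, 0.25, 0.30. In the calculation, among the labelled atoms N4 has become more negative by 0.19 e on the way to the transition state, more than any other. N4 is the ring nitrogen that holds the migrating methyl group in the starting material; its ring neighbours are the methyl-bearing carbon C1 and the amino-bearing carbon C6.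

Bond by bond, the Wiberg order (IAO basis, at B3LYP-D3(BJ)/def2-SVP) at the reactant end of the path, the transition state, the product end: C1-C8 0.00, 0.44, 0.97; C8-N4 1.00, 0.44, 0.01; C6-N4 1.16, 1.31, 1.68; C1-N3 1.61, 1.39, 0.94; N3-N5 1.21, 1.36, 1.90; C6-N5 1.55, 1.39, 0.99. The methyl carbon C8 is attached to the ring through C8-N4 on the left of the drawing and through C1-C8 on the right. Over the bonds that form or break (C1-C8 and C8-N4), and not over those that only change their order, the synchronicity at the transition state comes to 0.88; at 1 all of them would have gone through the same share of their change in bond order. The nitrogen N4 has two of the changing bonds ending at it, one to the methyl group and one inside the ring to the carbon with the amino group. The Wiberg orders of an atom's own changing bonds, summed at the reactant end of the path, then at the transition state, then at the product end: N4 (C8-N4 and C6-N4): 2.16, 1.75, 1.69, with a value at the transition state that is neither its lowest nor its highest by as much as 0.10. For this hop of the methyl group from ring nitrogen to the neighbouring ring carbon the calculation finds a 64.6 kcal/mol barrier in electronic energy above the minimum at the reactant end of the path at ωB97M-V/def2-TZVP//B3LYP-D3(BJ)/def2-SVP in the gas phase.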